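Bonds to account for in `COC(=O)[C@@:5]12[C@H](CO)[C@@H](C)[C@@H:3]([CH:1]=[CH:2]1)[O:4][C:9]2=O>>COC(=O)[C:5]1=[CH:2][CH:1]=[CH:3][C@H](C)[C@H]1CO.O=[C:9]=[O:4]`: C5-C9 and C3-O4 have to break. As drawn, from left to right, this step is a retro-Diels-Alder loss of carbon dioxide from the bicyclic adduct of a 2-pyrone and an alkene.

Reactant, as drawn: a neutral bicycle with C5 and C3 as its bridgeheads, joined by three two-atom bridges. One bridge is the alkene pair C2 and C1. One is the lactone link, with C9 as the carbonyl carbon and O4 as the ring oxygen, which is bonded to C3. The third is a saturated pair of carbons, one bearing a hydroxymethyl group and the other a methyl group.

At the reacting atoms: C5 is quaternary and carries the methyl ester group, so C5-C9 joins that carbon to the lactone carbonyl. C3 carries one hydrogen. C5 and C3 are stereocentres in the reactant and alkene carbons in the product.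

Product side, two neutral molecules. One is `COC(=O)C1=CC=C[C@H](C)[C@H]1CO`, a six-membered carbocycle with two ring double bonds. The other is carbon dioxide, `O=[C:9]=[O:4]`, made up of C9, O4 and the old carbonyl oxygen.

Bond changes as drawn: C5-C2 rises to a double bond, and C1-C3 rises to a double bond. C2-C1 drops to a single bond. O4-C9 rises to a double bond. No two atoms that stand apart in the reactant end up bonded in the products.

The class is one in which one molecule becomes two; each reaction energy is the difference between the separate, relaxed molecules of the two sides: what the product side has, less what the reactant side has; energies, geometries and harmonic frequencies alike come from B3LYP-D3(BJ)/def2-SVP, gas phase; free energies are for ideal gases at 298.15 K, each species at 1 atm. This step has an electronic reaction energy of -8.1 kcal/mol; in free energy it stands at -23.2 kcal/mol: a correction of -15.1 kcal/mol. -13.3 kcal/mol is the entropy term by itself: splitting one molecule into two trades vibration for translation and rotation; the rest of the correction, -1.8 kcal/mol, is zero-point energy and thermal enthalpy. Taking every class together, over 8,144 computed steps in which one molecule becomes two, none larger than 24 non-hydrogen atoms, the correction has a median of -15.1 kcal/mol, and four in five lie between -17.1 kcal/mol and -13.3 kcal/mol; for a similar step of a class not counted here: take 15.1 kcal/mol off its electronic reaction energy; margin 2.0 kcal/mol. The margin is too narrow for some kinds of splitting, though, which take off about 18 kcal/mol. For the 384 steps counted in this class alone the correction has a median of -15.2 kcal/mol and spans -15.6 kcal/mol to -14.8 kcal/mol in four cases of five; this step's own correction lies inside that range. To estimate the reaction energy in free energy of a further step of this class, take 15.2 kcal/mol off its electronic reaction energy and allow 0.4 kcal/mol (how far that range reaches from its median); neither margin says how accurate a reaction energy is at this level: each measures the spread of the correction. On this step the rule by the count of molecules gives -23.2 kcal/mol, which is the computed value to the tenth. Worked with the class's median, -8.1 kcal/mol less 15.2 kcal/mol comes to -23.3 kcal/mol, 0.1 kcal/mol from the computed -23.2 kcal/mol, inside the class's margin of 0.4 kcal/mol; the nearer estimate is the coarser one.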